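`O=[S:4]1(=O)[CH2:5][CH:9]=[CH:6][C@H:8]1Oc1ccccc1`

Two different carbons flank the sulfur S4: C8 carries a phenoxy group and one hydrogen, and C5 carries two hydrogens. The step as drawn is `O=[S:4]1(=O)[CH2:5][CH:9]=[CH:6][C@H:8]1Oc1ccccc1>>O=[S:4]=O.c1ccc(O/[CH:8]=[CH:6]\[CH:9]=[CH2:5])cc1`. As drawn, from left to right, this step is a cheletropic loss of sulfur dioxide from a 3-sulfolene to a diene. The left side is a single molecule built on a five-membered ring. S4 bears two oxygens and is bonded to both C5 and C8, and C9 and C6 link those carbons through a double bond, with C9 on C5 and C6 on C8. C8 is drawn as a stereocentre. The right side is two separate molecules. One is sulfur dioxide, S4 with its two oxygens and no carbon attached. The other is an open chain of four carbons in the order C5, C9, C6, C8, with a bare methylene end at C5 and the phenoxy group at C8. Two bonds break: C5-S4 and C8-S4. No new bond joins atoms that were apart on the left side. C5-C9 rises to a double bond, C6-C8 rises to a double bond, and C9-C6 drops to a single bond. On the chain, the oxygen on C8 and C9 are drawn cis across C6-C8.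

A reaction energy is the difference between the separate, relaxed molecules of the two sides; the comparison is of electronic energies in the gas phase; both levels are run on one set of geometries, from B3LYP-D3(BJ)/def2-SVP. This step's reaction energy reads 3.1 kcal/mol at B3LYP-D3(BJ)/def2-SVP and 6.8 kcal/mol at B3LYP-D3(BJ)/def2-TZVP; the shift is +3.7 kcal/mol. In this class, with 493 steps counted, the shift has its median at +4.1 kcal/mol; +2.3 kcal/mol to +5.6 kcal/mol holds eight of ten; this step is among those counted and lies inside that span. Given a further step of the class, add 4.1 kcal/mol to its reaction energy at B3LYP-D3(BJ)/def2-SVP to estimate the one at B3LYP-D3(BJ)/def2-TZVP, give or take 1.8 kcal/mol, as far as that span reaches from the median; that margin is on the change of level alone. For this step the rule yields 3.1 kcal/mol plus 4.1 kcal/mol, that is 7.2 kcal/mol, where B3LYP-D3(BJ)/def2-TZVP gives 6.8 kcal/mol; the two values lie 0.4 kcal/mol apart, inside the margin.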